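The question: what barrier belongs to the step `CC(N)[C:6](C)([CH:3]=[C:9]=[O:1])[NH2:8]>>CC(N)/[C:6](C)=[CH:3]\[C:9](=[O:1])[NH2:8]`, and what is to be allowed for on a next step of its class? C9-N8 has to be made and C6-N8 has to be broken. The steps of its class are taken from two public data sets and computed anew: those in which the same pattern of bonds between the same elements forms, breaks and changes in order. The reactant `CC(N)[C:6](C)([NH2:8])[CH:3]=[C:9]=[O:1]` is an open chain with no ring. C6 is a quaternary carbon with four groups on it: a methyl group, an ethyl chain that carries an amino group on the carbon bound to C6, the amino nitrogen N8, and C3. N8 bears two hydrogens. C3 bears one hydrogen and a double bond to C9, and C9 has a second double bond, to O1, so C3, C9 and O1 make up a ketene unit. C9 bears nothing beyond these two double bonds. N8 stands on C6 in the reactant and on C9 in the product, and these two carbons are both bound to C3. C9-C3 drops to a single bond. C6-C3 rises to a double bond. C9-O1 is drawn double on both sides. At the saddle point N8, C6, C3 and C9 form a four-membered ring of reacting atoms, with O1 outside it. The product `C/[C:6](=[CH:3]/[C:9]([NH2:8])=[O:1])C(C)N` is new in two places: C9 is now the carbon of a primary amide, bearing O1, N8 and C3, and C6 now bears only its methyl group, its ethyl chain and the double bond to C3. The amino group on the chain stands in the same place in both structures. Counted from the minimum at the reactant end of the path: electronic energies, gas phase, geometries from B3LYP-D3(BJ)/def2-SVP throughout. Between M06-2X/def2-TZVP and ωB97M-V/def2-TZVP this step's barrier moves by -1.9 kcal/mol: from 38.2 kcal/mol to 36.3 kcal/mol. The class's own record, 181 steps computed alike: a median move of -1.5 kcal/mol, eight of ten from -2.2 kcal/mol to -0.9 kcal/mol: this step lies inside that span. The barrier at M06-2X/def2-TZVP with the class's median added came within 0.7 kcal/mol of the barrier at ωB97M-V/def2-TZVP in eight of ten or more of these steps: allow for as much on a next step of the class. This step's own sum, 36.7 kcal/mol, misses its barrier at ωB97M-V/def2-TZVP by 0.4 kcal/mol: within the allowance; taken as it is, the barrier at M06-2X/def2-TZVP misses that at ωB97M-V/def2-TZVP by 1.9 kcal/mol; this step is one of the 181 steps counted.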